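At what point between ring and alkyne do the two moving hydrogens stand when the saddle point is reached? The reaction as drawn is `CCO[C:10]1=[CH:4][CH:9]=[C:13](C)[CH2:1][CH2:5]1.[CH:2]#[CH:8]>>CCO[c:10]1[cH:4][cH:9][c:13](C)[cH:1][cH:5]1.[CH2:2]=[CH2:8]`. As drawn, from left to right, this step is a transfer of two hydrogens from a cyclohexadiene to an alkyne, drawn as one step. Here partner A is `CCO[C:10]1=[CH:4][CH:9]=[C:13](C)[CH2:1][CH2:5]1`, which bears C1, C4, C5, H5, H1, C9, C10 and C13, and partner B is `[CH:2]#[CH:8]`, which bears C2 and C8.

The ring of partner A has six atoms. C1 and C5 are its two saturated carbons, bonded to each other, and each bears a hydrogen that moves: H1 on C1 and H5 on C5. The neighbour of C5 on the other side is C10, which carries the ethoxy group; the neighbour of C1 is C13, which carries the methyl group. Two bonds must form, H1-C2 and H5-C8, and two must break, H1-C1 and C5-H5. Each carbon of partner B takes up one hydrogen, so C2-C8 drops to a double bond. In the ring, C1-C5 gains double-bond character, and the product holds a benzene ring.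

What do the four bonds look like at the saddle point? The optimised structure has 1.50 Å for H1-C2 and 1.51 Å for H5-C8 and 1.26 Å for H1-C1 and 1.25 Å for C5-H5 at the transition state. The two bonds to the ring start from H1-C1 at 1.11 Å at the reactant end of the path and C5-H5 at 1.10 Å. The two new bonds end at H1-C2 at 1.09 Å at the product end of the path and H5-C8 at 1.09 Å.

How far has each bond come? For this measure, bond orders are Wiberg bond orders in the IAO basis and charges are IAO charges, at B3LYP-D3(BJ)/def2-SVP. The bond order of H1-C2 at the transition state, 0.33, and that of H5-C8, 0.32, are about the same, and the bond order of H1-C1 at the transition state, 0.59, and that of C5-H5, 0.60, are about the same. On average the four forming and breaking bonds stand at 35% of their change in bond order at the transition state. At the transition state, H1-C2, H5-C8, H1-C1 and C5-H5 are about equally far along. The ring carbons share in the change, with C1-C5 with a bond order of 1.13 at the transition state and C9-C13 with a bond order of 1.68. Does the path break up into separate events? Along the path the bonds change in one stage: along the path H1-C2 and H5-C8 change together, and along the path H1-C1 and C5-H5 change together. And where between reactant and product does this structure lie? The saddle point is early.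

Which partner gives electrons? The gap from the HOMO of partner A to the LUMO of partner B at B3LYP-D3(BJ)/def2-SVP, 6.0 eV, is smaller than the gap from the HOMO of partner B to the LUMO of partner A at B3LYP-D3(BJ)/def2-SVP, 7.8 eV. On partner B the calculation has C2 with a charge of -0.18 e at the reactant end of the path and C2 with a charge of -0.24 e at the transition state. On partner A it has C1 with a charge of -0.24 e at the reactant end of the path and C1 with a charge of -0.20 e at the transition state.

What remains is the energy of the step. Energies are given in electronic energy at B3LYP-D3(BJ)/def2-TZVP//B3LYP-D3(BJ)/def2-SVP in the gas phase and a barrier is counted from the complex of the two partners, unless something else is named. Reaching the saddle point takes a barrier of 30.2 kcal/mol at B3LYP-D3(BJ)/def2-TZVP//B3LYP-D3(BJ)/def2-SVP in the gas phase, in electronic energy, above the complex of the two partners. Where does the step end? The two partners finish with a reaction energy of -50.2 kcal/mol at B3LYP-D3(BJ)/def2-TZVP//B3LYP-D3(BJ)/def2-SVP in the gas phase, in electronic energy, between the minima at the two ends of the path. On the same geometries the more reliable ωB97M-V/def2-TZVP gives this step a barrier of 37.2 kcal/mol and a reaction energy of -46.2 kcal/mol.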